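`C[c:2]1[n:11][n:1][cH:8][n:6][n:5]1.C[CH:7]=[CH2:10]>>C[C@:2]12[N:11]=[N:1][C@H:8]([N:6]=[N:5]1)[CH2:10][C@@H:7]2C`

`C[c:2]1[n:11][n:1][cH:8][n:6][n:5]1.FC(F)(F)C(F)(F)[CH:7]=[CH2:10]>>C[C@@:2]12[N:11]=[N:1][C@@H:8]([N:6]=[N:5]1)[CH2:10][C@H:7]2C(F)(F)C(F)(F)F`

One class holds both reactions shown: taken from left to right as drawn, either one is a Diels-Alder reaction of an azine with an alkene or allene.

Both the methyl member and the pentafluoroethyl member start from the same ring, a tetrazine with four nitrogens and two carbons. Its atoms in order are C2, N11, N1, C8, N6 and N5. C2 carries a methyl group and C8 a hydrogen; this methyl group on C2 belongs to both members and is not the group that changes. Beside the ring on each left-hand side stands an alkene, with C7 double-bonded to C10, and C10 is a methylene end.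

Each right-hand side is one molecule, a cage. C2 and C8 are its bridgeheads, linked by three bridges: N11 and N1, N5 and N6, C7 and C10. The cage has two bonds that the left-hand side does not have: C2-C7 and C8-C10. No pair of atoms loses its bond entirely. C7-C10 drops to a single bond. C2-N5, N6-C8, C2-N11 and N1-C8 each drop to a single bond. N5-N6 and N11-N1 each rise to a double bond.

The one group changed is the group on C7. In the methyl member it is a methyl group. In the pentafluoroethyl member it is a pentafluoroethyl group, bonded through the carbon that carries two fluorines, with the carbon that carries three at its far end. On both sides it sits directly on C7, an atom whose bonds change: on the left-hand side C7 is an alkene carbon, on the right-hand side a ring carbon joined to C2 and C10.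

For both members the reaction energy is taken between the separate, relaxed molecules of the two sides, right-hand side less left-hand side; the reaction energies compared come from the single level B3LYP-D3(BJ)/def2-SVP, for the gas phase; structures are not part of the comparison: reactants and products are those of B3LYP-D3(BJ)/def2-SVP, and so are the harmonic frequencies; reaction energies are ranked with their signs, the more negative being the lower, and not ranked at 1.0 kcal/mol or less apart; free energy is meant at 298.15 K, with each molecule as an ideal gas at 1 atm; two molecules end as one in both reactions: translation and rotation are given up for vibration, a loss of entropy that the free energy counts and the electronic energy does not. In electronic energy the methyl member shows a reaction energy of -22.6 kcal/mol, the pentafluoroethyl member one of -21.6 kcal/mol, 1.0 kcal/mol from each other: no lower member is named. The methyl member has a reaction energy of -3.0 kcal/mol in free energy, the pentafluoroethyl member one of -1.4 kcal/mol; the difference comes to 1.6 kcal/mol, and the lower value belongs to the methyl member. On paper, the pentafluoroethyl member's reaction forwards and the methyl member's backwards add up to an exchange, whose energy is the pentafluoroethyl member's reaction energy less the methyl member's. Between electronic energy and free energy the shifts in reaction energy are +19.6 kcal/mol for the methyl member, +20.2 kcal/mol for the pentafluoroethyl member; the difference between the two changes by 0.6 kcal/mol, from +1.0 kcal/mol to +1.6 kcal/mol. For this class the count runs over 319 pairs, which draw on 277 reactions: the median shift of a reaction energy is 18.9 kcal/mol in size, the median change of a difference 0.6 kcal/mol; eight in ten differences change by 1.1 kcal/mol or less; a lower member is named in electronic energy in 233 pairs; in free energy that member stays lower in 213, gives way in none, and the call is too close in 20; this pair is one of the pairs counted for the class. If a pair is a new one of this class, take the difference in free energy to be its value in electronic energy: within 1.1 kcal/mol of that value eight times out of ten; in 213 of the 233 ranked pairs the lower member stays the same; single reaction energies are shifted at least twice as much, 18.9 kcal/mol against 0.6 kcal/mol in the median; the 1.1 kcal/mol reflects how the differences scatter, not how accurate the harmonic treatment is. The rule, applied to this pair, misses by 0.6 kcal/mol, within the 1.1 kcal/mol allowed; in electronic energy no lower member can be named, while in free energy the methyl member lies lower.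

How often such an estimate holds was counted on some computed cases of the class; for further cases it may hold less often.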